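`c1(ccc(Oc2ccccc2)cc1)-c1c2c([n:1]([C@@H:4]3[CH2:3][CH2:6][CH2:2][N:5](S(=O)(=O)CCC)[CH2:7]3)n1)ncnc2N`

This molecule has a pyrazole fused to a pyrimidine, and N1 of that fused system is bonded directly to C4 of a saturated ring. The pyrimidine carries an amino group, while the pyrazole carries a phenyl ring that reaches a terminal phenyl ring through an oxygen. The saturated ring also holds N5, which bears a propylsulfonyl group. Here is the drawing: `c1(ccc(Oc2ccccc2)cc1)-c1c2c([n:1]([C@@H:4]3[CH2:3][CH2:6][CH2:2][N:5](S(=O)(=O)CCC)[CH2:7]3)n1)ncnc2N`. The moving part is the saturated ring, C2-C6-C3-C4-C7-N5, and the aromatic arm rides along on C4. What happens here is a piperidine ring passing out of its chair. In the chair, N1 on C4 is axial. Whether this chair is the lower of the two was not computed. A neural network potential named OrbMol v2 yielded energies and geometries.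

The forecaster looked at N5 and judged it almost flat, with its sulfonyl group lying near the ring's mean plane. That flatness, the forecaster reasoned, softened the torsions around N5, C2 and C7, so this ring ought to cross its crest more easily than a plain carbocycle. The start also looked like the poorer chair, with the broad fused aromatic group pressing on the axial hydrogen on its face of the ring, though N5 carried no axial hydrogen on its side to add to the contact. Leaving the chair let that group swing toward a pseudo-equatorial seat, which promised to lower both the barrier and the end energy. Against this, the forecaster allowed that in the gas phase the axial aromatic group might enjoy some attraction to the sulfonyl oxygens or the propyl chain, an attraction the twist form could partly lose. The amino group and the phenoxyphenyl arm sat far off and were treated as spectators. On these grounds the forecaster settled on a barrier somewhat under that of a plain ring and an end form lying less far above the start than usual.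

Now the calculation. The potential approximates ωB97M-V in def2-TZVPD. The two minima are a chair and a boat-like form. The total pucker of the ring is 0.55 Å in the chair, 0.57 Å at the top and 0.70 Å in the boat-like form. The total of the bond angles around N5 is about 360° in the chair, 357° at the top and about 350° in the boat-like form. Counting starts at the starting form, with gas-phase electronic energy. The ring crosses a 6.7 kcal/mol barrier. A single starting conformer stands behind the barrier. The step ends 4.9 kcal/mol above its start. The boat-like form faces a return barrier of 1.8 kcal/mol. On the barrier the forecaster offered 8.3 kcal/mol, which is 1.6 kcal/mol too high. The guess for end minus start, 3.5 kcal/mol, proved 1.4 kcal/mol too low. The other chair lies beyond this step and was left out.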